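Let us start with the bonds that change, and we read them off the reaction as drawn on the board: `[CH2:7]=[N+:3]=[N-:9].C[C:4](C)=[CH:8]C1CCCC1>>C[C:4]1(C)[CH2:7][N:3]=[N:9][C@@H:8]1C1CCCC1`. Two bonds form, C7-C4 and N9-C8. C7-N3 drops to a single bond, and C4-C8 drops to a single bond.

As drawn, from left to right, this step is a 1,3-dipolar cycloaddition of a diazo compound to an alkene.

Take the left-hand partner atom by atom. C7 is a methylene carbon bound to N3, the central nitrogen with the formal positive charge, and N3 is bound to N9, the terminal nitrogen with the formal negative charge. On the right-hand partner, C4 and C8 are the two carbons of the double bond. C4 carries two methyl groups, and C8 carries a hydrogen and the cyclopentyl ring.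

Now we read the drawn product. C4, C7, N3, N9 and C8 make up a new ring of five atoms. C7 is a methylene group between C4 and N3, and N3 and N9 are joined by a double bond. C4 holds both methyl groups, and C8 is a stereocentre that keeps the cyclopentyl ring. As drawn, no hydrogen moves from one atom to another.

We are going to follow the two new bonds along the path, and for that we need two conventions on the board. Charges are IAO charges and bond orders are Wiberg bond orders in the IAO basis. The level is B3LYP-D3(BJ)/def2-SVP in the gas phase, the energies are given in electronic energy and a barrier is counted from the complex of the two partners, unless something else is named.

Let us keep our eyes on the pairs C7 and C4, and N9 and C8. 2% of the way along the stretch of the path in which the bonds change, the electronic energy at B3LYP-D3(BJ)/def2-SVP in the gas phase lies 12.7 kcal/mol above the complex of the two partners; C7-C4 measures 2.64 Å (bond order 0.06), N9-C8 measures 2.60 Å (0.05).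

Where does the transition state lie? The transition state is reached at 36% of the stretch of the path in which the bonds change.

How high is the climb to it? The calculation finds a barrier that comes to 21.8 kcal/mol above the complex of the two partners, in electronic energy at B3LYP-D3(BJ)/def2-SVP in the gas phase. Beside it we write a barrier that comes to 24.5 kcal/mol above the complex of the two partners, in electronic energy at ωB97M-V/def2-TZVP//B3LYP-D3(BJ)/def2-SVP in the gas phase.

Is this transition state early or late? Early or late is judged here by the bond orders: on average the two forming bonds have come 33% of their way at the transition state (early under 40%, late over 60%), which makes it early; the place on the way, in per cent of the stretch, is a second measure. Across the profile as a whole, the path runs in one stage.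

We go on along the path and look again at the pairs C7 and C4, and N9 and C8. 50% of the way along the stretch of the path in which the bonds change, the electronic energy at B3LYP-D3(BJ)/def2-SVP in the gas phase lies 18.5 kcal/mol above the complex of the two partners; C7-C4 measures 2.05 Å (bond order 0.58), N9-C8 measures 2.19 Å (0.48).

From the point at 50% of that stretch the energy has 44.3 kcal/mol yet to fall to the minimum at the product end of the path. The step as a whole has a reaction energy that comes to -25.8 kcal/mol between the minima at the two ends of the path, in electronic energy at B3LYP-D3(BJ)/def2-SVP in the gas phase. On the same geometries the more reliable ωB97M-V/def2-TZVP gives this step a reaction energy of -33.3 kcal/mol.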